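Start with the drawing and what hangs on each reacting atom. On the nitrone `C/[N+:4]([O-:8])=[CH:7]/C1CC1`, C7 carries a cyclopropyl group and one hydrogen. N4 carries a methyl group and is double-bonded to C7, and O8 sits on N4 with the formal negative charge. On the alkyne `FC(F)C[C:6]#[CH:2]`, C2 is the bare end with its one hydrogen. C6 carries a methylene, and that methylene carries the carbon with two fluorines, which makes up the difluoroethyl group.

Each end of the nitrone can meet either end of the alkyne, and that gives the fork. The path called substituted carbon at oxygen is drawn `C/[N+:4]([O-:8])=[CH:7]/C1CC1.FC(F)C[C:6]#[CH:2]>>C[N:4]1[O:8][C:6](CC(F)F)=[CH:2][C@@H:7]1C1CC1`. There C7-C2 forms and O8-C6 forms, giving `CN1OC(CC(F)F)=C[C@@H]1C1CC1`. The path called substituted carbon at carbon is drawn `C/[N+:4]([O-:8])=[CH:7]/C1CC1.FC(F)C[C:6]#[CH:2]>>C[N:4]1[O:8][CH:2]=[C:6](CC(F)F)[C@H:7]1C1CC1`. There C7-C6 forms and O8-C2 forms, giving `C[N:4]1[O:8][CH:2]=[C:6](CC(F)F)[C@H:7]1C1CC1`. Either way two bonds form, C7-N4 drops to a single bond, C2-C6 drops from a triple to a double bond, and a ring of five atoms closes.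

From the structures, the forecaster reasoned that the filled orbital of the nitrone would interact mainly with the empty orbital of the alkyne. It reasoned that the large lobe of the first would sit on C7 (a mistake, since in a nitrone that lobe sits on the oxygen) and that the large lobe of the second would sit on C2. From that mistaken premise, the forecaster argued that matching these two would put C7 on C2 and send O8 to C6. It reasoned that a bond from C7 to C2 should also keep the cyclopropyl and difluoroethyl groups off neighbouring ring atoms. The forecaster judged that the difluoroethyl group would act too weakly through its methylene to overturn this. The forecaster expected that the substituted carbon at oxygen path would have the lower barrier, and that a definite gap would separate it from the other path.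

For the energies that follow, unless something else is named, an energy here is an electronic energy at ωB97M-V/def2-TZVP on geometries from B3LYP-D3(BJ)/def2-SVP in the gas phase, and a barrier is counted from the separated molecules. The blind forecast that the substituted carbon at oxygen path would have the lower barrier holds: the barrier in electronic energy above the separated molecules at ωB97M-V/def2-TZVP//B3LYP-D3(BJ)/def2-SVP in the gas phase on the substituted carbon at carbon path, 13.1 kcal/mol, is higher than that on the substituted carbon at oxygen path, 10.4 kcal/mol. As to the size of the gap, the blind forecast of 2.5 kcal/mol for the gap by which the substituted carbon at oxygen path would lie below the other, both barriers taken in electronic energy above the separated molecules at ωB97M-V/def2-TZVP//B3LYP-D3(BJ)/def2-SVP in the gas phase, came out 0.2 kcal/mol too small, which counts as a hit.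

The substituted carbon at oxygen path is favoured over the substituted carbon at carbon path, of the paths computed, and the barrier in electronic energy above the separated molecules at ωB97M-V/def2-TZVP//B3LYP-D3(BJ)/def2-SVP in the gas phase of the substituted carbon at oxygen path lies 2.7 kcal/mol below that of the substituted carbon at carbon path. Beside these barriers stands a second pair: the barrier in electronic energy above the separated molecules at B3LYP-D3(BJ)/def2-SVP in the gas phase on the substituted carbon at oxygen path, 4.8 kcal/mol, is lower than that on the substituted carbon at carbon path, 7.7 kcal/mol. For the finished rings, the reaction energy in electronic energy between the separate, relaxed molecules of the two sides at ωB97M-V/def2-TZVP//B3LYP-D3(BJ)/def2-SVP in the gas phase on the substituted carbon at carbon path, -50.3 kcal/mol, is higher than that on the substituted carbon at oxygen path, -51.7 kcal/mol.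

Now to the transition states, where the reacting atoms form a ring of five atoms on both paths. Before any bond is read, the bond orders are of Wiberg's kind, in the IAO basis and the charges are IAO charges, at B3LYP-D3(BJ)/def2-SVP. The transition state is early in both paths. C7-C2 stands at 36% of its change in bond order at the transition state of the substituted carbon at oxygen path, and O8-C6 stands at 27% of its change in bond order. C7-C6 stands at 33% of its change in bond order at the transition state of the substituted carbon at carbon path, and O8-C2 stands at 31% of its change in bond order. For those two bonds, at the transition state of the substituted carbon at carbon path, C7-C6 and O8-C2 are about equally far along.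

The charges come next, atom by atom. At the nitrone carbon, the charge on C7 at the transition state of the substituted carbon at carbon path, -0.03 e, and that at the transition state of the substituted carbon at oxygen path, -0.01 e, are about the same. The alkyne carbons carry -0.26 e on C2 at the transition state of the substituted carbon at oxygen path and 0.02 e on C6. Those same carbons carry -0.12 e on C6 at the transition state of the substituted carbon at carbon path and -0.15 e on C2. At the oxygen, the charge on O8 at the transition state of the substituted carbon at oxygen path, -0.47 e, is more negative than that at the transition state of the substituted carbon at carbon path, -0.43 e.

Does the barrier go along with the charge on O8 at the transition state?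

In this pair the lower barrier in electronic energy above the separated molecules at ωB97M-V/def2-TZVP//B3LYP-D3(BJ)/def2-SVP in the gas phase goes with the more negative charge on O8 at the transition state.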